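In `C[C:6](=O)[C@@H:5](N)[C:3](N)=[O:1]` the carbon C5 bears an amino group and two carbonyl groups. One is the acetyl group, whose carbonyl carbon is C6 and which ends in a methyl group. The other is the primary amide, with C3 as its carbon, O1 as its oxygen and an amino group on C3. In the product `C[C:6](=O)[O:1]/[C:3](N)=[CH:5]/N` the acetyl group sits on O1, and C5 keeps its amino group and its hydrogen.

Which bonds must change? C6-O1 forms and C5-C6 breaks. In the drawn structures C5-C3 rises to a double bond. C3-O1 drops to a single bond. The atoms C5, C6, O1 and C3 form a ring of four atoms at the transition state.

What would one expect of the sequence? The forecaster reasoned that the amide nitrogen pushes electron density onto O1, so that O1 would swing toward C6 and start to bond. It reasoned that C6 would take on tetrahedral character while the amino group on C3 would hold the positive charge that builds there. The cleavage of the carbon-carbon bond was expected only once the acetyl carbon was bound to the oxygen. The forecaster pictured an addition-like stage and then a fragmentation-like stage through a single transition state.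

What would one expect of the height and the place of the top? The forecaster argued that a ring of four atoms, a strong carbon-carbon bond to be broken and the lack of any outside acid or base should make the climb costly. It thought that the amino groups on C3 and C5 would soften it. The transition state was expected near the middle of the path.

Two conventions come before any number. Throughout, energies are given in electronic energy at B3LYP-D3(BJ)/def2-SVP in the gas phase, unless something else is named, and a barrier is counted from the minimum at the reactant end of the path. Also, charges are IAO charges and bond orders are Wiberg bond orders in the IAO basis.

Where do the acetyl carbon and its two partners stand at the top of the path? In the calculation, 46% into the stretch of the path in which the bonds change, the electronic energy at B3LYP-D3(BJ)/def2-SVP in the gas phase stands at 55.7 kcal/mol above the minimum at the reactant end of the path; C6-O1 is 1.69 Å long (bond order 0.54), C5-C6 is 2.15 Å long (0.34). On the place of the top: the blind forecast that the transition state would be central holds: judged by how far the bond changes have come, the transition state is central.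

How high is that top? The calculation gives a 55.7 kcal/mol barrier in electronic energy above the minimum at the reactant end of the path at B3LYP-D3(BJ)/def2-SVP in the gas phase. On the same geometries it gives a 56.5 kcal/mol barrier in electronic energy above the minimum at the reactant end of the path at ωB97M-V/def2-TZVP//B3LYP-D3(BJ)/def2-SVP in the gas phase. On the height: the blind forecast of 42.0 kcal/mol for the barrier in electronic energy above the minimum at the reactant end of the path at B3LYP-D3(BJ)/def2-SVP in the gas phase came out 13.7 kcal/mol too low.

What remains of the old bond on the product side, and what has become of the new one? In the calculation, 74% into the stretch of the path in which the bonds change, the electronic energy at B3LYP-D3(BJ)/def2-SVP in the gas phase stands at 39.9 kcal/mol above the minimum at the reactant end of the path; C6-O1 is 1.42 Å long (bond order 0.91), C5-C6 is 2.56 Å long (0.03).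

Does one of the two bonds change ahead of the other? The calculation finds that C6-O1 reaches half of its change at 46% of the stretch of the path in which the bonds change, and that C5-C6 reaches half of its change at 40% of that stretch. On the sequence: the blind forecast that C6-O1 would change before C5-C6 along the path has the numbers leaning against it: they put C5-C6 ahead, though not by enough on every measure for a firm call.

Does the path fall into separate parts? On its shape: the forecast that the path would run in two stages does not hold: along the path the bonds change in one stage.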